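As drawn, the five-membered ring `C[C:2]1=[CH:8]C[CH:3]=[CH:7]1` carries a methyl group on C2, an inner carbon of its two conjugated double bonds, while the ends C8 and C3 each bear a hydrogen and flank the ring methylene. In `N#C[C:5](C#N)=[CH2:6]` both cyano groups stand on C5, and C6 is an unsubstituted methylene end. Going to `C[C:2]1=[CH:7][C@H:3]2C[C@@H:8]1[CH2:6][C:5]2(C#N)C#N`, two bonds form: C8-C6 forms and C3-C5 forms. C8-C2, C7-C3 and C6-C5 each drop to a single bond, and C2-C7 rises to a double bond. The reacting atoms make a ring of six atoms at the transition state. How high is the barrier of this saddle point, and in which kind of energy and from which zero is it quoted?

A convention comes before any value: the level is ωB97M-V/def2-TZVP//B3LYP-D3(BJ)/def2-SVP in the gas phase and the energies are given in electronic energy, unless something else is named; a barrier is counted from the separated molecules. Within it, the calculation gives a 5.0 kcal/mol barrier in electronic energy above the separated molecules at ωB97M-V/def2-TZVP//B3LYP-D3(BJ)/def2-SVP in the gas phase.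

The kind of energy is varied next. With vibrational zero points included, the same saddle point stands at a 6.7 kcal/mol barrier in electronic energy with zero-point energy above the separated molecules at ωB97M-V/def2-TZVP//B3LYP-D3(BJ)/def2-SVP in the gas phase. The thermal step leads to a 6.2 kcal/mol barrier in enthalpy above the separated molecules at ωB97M-V/def2-TZVP//B3LYP-D3(BJ)/def2-SVP in the gas phase. The computed value then becomes a 19.0 kcal/mol barrier in free energy (harmonic, 1 atm) above the separated molecules at ωB97M-V/def2-TZVP//B3LYP-D3(BJ)/def2-SVP in the gas phase.

In the treatment of low modes after Grimme, the entropy of each vibration lies between that of a harmonic oscillator and that of a free rotor, moving toward the rotor as the vibration softens, while zero-point energy and enthalpy remain harmonic. Applied here, it yields a 19.6 kcal/mol barrier in free energy (low modes after Grimme, 1 atm) above the separated molecules at ωB97M-V/def2-TZVP//B3LYP-D3(BJ)/def2-SVP in the gas phase. Changing the standard state as well produces a 17.7 kcal/mol barrier in free energy (low modes after Grimme, 1 M) above the separated molecules at ωB97M-V/def2-TZVP//B3LYP-D3(BJ)/def2-SVP in the gas phase.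

What remains is the starting point of the count. The two partners form a complex, and this complex is a zero of its own. Counted from it, the saddle point shows an 11.7 kcal/mol barrier in electronic energy above the complex of the two partners at ωB97M-V/def2-TZVP//B3LYP-D3(BJ)/def2-SVP in the gas phase. The free-energy counterpart is a 14.2 kcal/mol barrier in free energy (harmonic, 1 atm) above the complex of the two partners at ωB97M-V/def2-TZVP//B3LYP-D3(BJ)/def2-SVP in the gas phase. As to the distance between the two zeros at the geometry level, counted from the complex of the two partners the barrier in electronic energy at B3LYP-D3(BJ)/def2-SVP in the gas phase is 9.1 kcal/mol higher than counted from the separated molecules. The depth of the complex is no sharp number here: in a double-zeta basis close partners borrow each other's basis functions, and that lowers both the complex and the transition state by a few kcal/mol against the separated molecules.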